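In `[H]/N=C\[N+:3](N)([O-:7])[CH2:8]C>>[H]/N=C\[N:3](N)[O:7][CH2:8]C`, C8-O7 forms. C8-N3 breaks in the same step. The class of this step gathers steps that start from one molecule, drawn from a public data set and recomputed alike, in each of which, as here, a carbon-oxygen bond forms and a carbon-nitrogen bond breaks. In the steps of one class the same bonds change and the same ones share an atom; the members have at most 10 non-hydrogen atoms.

What is the reactant? It is an amine oxide built around one nitrogen, N3. N3 carries four substituents: the oxygen O7, an amino group, an ethyl group and an imine unit, attached through a carbon that bears one hydrogen and is double-bonded to a nitrogen with one hydrogen. As drawn, N3 has a formal positive charge and O7 a formal negative charge.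

How do the reacting atoms stand to one another at the start? The ethyl group is attached through its methylene carbon C8, which bears two hydrogens and the methyl group as well as N3. O7 has N3 as its one bonded neighbour. C8 and O7 are each bonded to N3, so the reacting atoms form a chain of three: O7, N3, C8.

What is new in the product? The new bond is C8-O7: O7 now bears the ethyl group, as an ethoxy group on N3. N3 now has three substituents, and neither it nor O7 carries a formal charge.

On geometries from B3LYP-D3(BJ)/def2-SVP throughout: electronic energies in the gas phase, with barriers from the minimum at the reactant end of the path.

At M06-2X/def2-TZVP this step's barrier is 59.9 kcal/mol, at ωB97M-V/def2-TZVP 57.8 kcal/mol: a move by -2.1 kcal/mol. The class's own record, 145 steps computed alike: a median move of -2.1 kcal/mol, eight of ten from -3.2 kcal/mol to +0.1 kcal/mol: this step lies inside that span. The class moves by -2.1 kcal/mol in the median, by less than its allowance; on a single step the median may help or not; for a next step of this class computed alike, add the class's median to its barrier at M06-2X/def2-TZVP and allow 2.2 kcal/mol either way for the barrier at ωB97M-V/def2-TZVP: in the class itself that held for eight of ten or more of the steps. On this step itself the barrier at M06-2X/def2-TZVP lies 2.1 kcal/mol from the one at ωB97M-V/def2-TZVP; the median added brings it to 57.8 kcal/mol, 0.0 kcal/mol away: within the allowance. This step is itself among the 145 steps counted.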